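How high is the barrier of this step, and how does that number move with the kind of energy and the level of theory? In the sulfine `CCC/[C:6](C)=[S+:8]/[O-:9]`, C6 carries a methyl group and a propyl group and is doubly bonded to S8, which carries O9. In the alkyne `C[C:2]#[C:3]C(F)(F)F`, C2 carries a methyl group and C3 carries the trifluoromethyl group. The reaction as drawn is `CCC/[C:6](C)=[S+:8]/[O-:9].C[C:2]#[C:3]C(F)(F)F>>CCC[C@:6]1(C)[S:8][O:9][C:3](C(F)(F)F)=[C:2]1C`. As drawn, from left to right, this step is a 1,3-dipolar cycloaddition of a sulfine (a thiocarbonyl oxide) to an alkyne. Two bonds form, C6-C2 and O9-C3. As drawn, C6-S8 drops to a single bond and C2-C3 drops to a double bond. The ring that closes holds five atoms: C6, S8, O9, C3 and C2.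

The forecaster reasoned that the trifluoromethyl group would make C3 the electrophilic end of the alkyne, which is probably mistaken, as that group usually makes the far carbon, here C2, the electrophilic one. On the forecaster's premise, a match of C3 with the negatively charged O9 should lower the barrier. The bending of the linear alkyne and the pyramidalization of C6 should work against it. The forecaster thought that the groups at C6 and C3 would also make the approach harder. The forecaster judged that these effects would partly cancel. For the reaction energy, the forecaster reasoned that two new single bonds would replace one alkyne pi bond and one weak carbon-sulfur pi bond. It thought that the sulfur-oxygen single bond of the ring would be a weak point. It concluded that the step would be clearly exothermic.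

For the numbers, energies are given in electronic energy at ωB97M-V/def2-TZVP//B3LYP-D3(BJ)/def2-SVP in the gas phase, unless something else is named, and a barrier is counted from the separated molecules. The calculation gives the step a 24.6 kcal/mol barrier in electronic energy above the separated molecules at ωB97M-V/def2-TZVP//B3LYP-D3(BJ)/def2-SVP in the gas phase. The blind forecast of 21.0 kcal/mol for the barrier in electronic energy above the separated molecules at ωB97M-V/def2-TZVP//B3LYP-D3(BJ)/def2-SVP in the gas phase lies 3.6 kcal/mol under the calculated value.

Zero-point energy is the vibrational energy that a molecule keeps even at absolute zero. With that term the step has a 25.7 kcal/mol barrier in electronic energy with zero-point energy above the separated molecules at ωB97M-V/def2-TZVP//B3LYP-D3(BJ)/def2-SVP in the gas phase. Enthalpy brings a 25.1 kcal/mol barrier in enthalpy above the separated molecules at ωB97M-V/def2-TZVP//B3LYP-D3(BJ)/def2-SVP in the gas phase. Free energy comes next, with a 39.1 kcal/mol barrier in free energy (harmonic, 1 atm) above the separated molecules at ωB97M-V/def2-TZVP//B3LYP-D3(BJ)/def2-SVP in the gas phase. The treatment of the low modes gives a 39.7 kcal/mol barrier in free energy (low modes after Grimme, 1 atm) above the separated molecules at ωB97M-V/def2-TZVP//B3LYP-D3(BJ)/def2-SVP in the gas phase. The standard state then enters, with a 37.2 kcal/mol barrier in free energy (harmonic, 1 M) above the separated molecules at ωB97M-V/def2-TZVP//B3LYP-D3(BJ)/def2-SVP in the gas phase. Both changes in one treatment give a 37.8 kcal/mol barrier in free energy (low modes after Grimme, 1 M) above the separated molecules at ωB97M-V/def2-TZVP//B3LYP-D3(BJ)/def2-SVP in the gas phase.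

On the level of theory, with the saddle point and the minima on both sides kept as optimised at B3LYP-D3(BJ)/def2-SVP, the barrier in electronic energy above the separated molecules in the gas phase comes to 14.8 kcal/mol at B3LYP-D3(BJ)/def2-SVP, 14.8 kcal/mol at B3LYP-D3(BJ)/6-31G(d), 23.6 kcal/mol at B3LYP-D3(BJ)/def2-TZVP, 22.4 kcal/mol at ωB97X-D/6-311+G(d,p) and 24.6 kcal/mol at ωB97M-V/def2-TZVP. Taken one by one, in electronic energy in the gas phase, the change from B3LYP-D3(BJ)/def2-SVP to B3LYP-D3(BJ)/6-31G(d)//B3LYP-D3(BJ)/def2-SVP moves the barrier, counted from the separated molecules, by 0.1 kcal/mol, which counts as about the same. In electronic energy in the gas phase, the change from B3LYP-D3(BJ)/def2-SVP to B3LYP-D3(BJ)/def2-TZVP//B3LYP-D3(BJ)/def2-SVP raises the barrier, counted from the separated molecules, by 8.7 kcal/mol. Likewise, in electronic energy in the gas phase, the change from B3LYP-D3(BJ)/def2-SVP to ωB97X-D/6-311+G(d,p)//B3LYP-D3(BJ)/def2-SVP raises the barrier, counted from the separated molecules, by 7.5 kcal/mol.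

The step leads on to its product. The path shows a reaction energy of -41.6 kcal/mol in electronic energy between the minima at the two ends of the path at ωB97M-V/def2-TZVP//B3LYP-D3(BJ)/def2-SVP in the gas phase. The same path also shows a reaction energy of -49.3 kcal/mol in electronic energy between the minima at the two ends of the path at B3LYP-D3(BJ)/def2-SVP in the gas phase. The two sides show a reaction energy of -46.7 kcal/mol in electronic energy between the separate, relaxed molecules of the two sides at ωB97M-V/def2-TZVP//B3LYP-D3(BJ)/def2-SVP in the gas phase. The blind forecast of -36.0 kcal/mol for the reaction energy in electronic energy between the separate, relaxed molecules of the two sides at ωB97M-V/def2-TZVP//B3LYP-D3(BJ)/def2-SVP in the gas phase lies 10.7 kcal/mol over the calculated value.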